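What bonds change when this nitrile sulfide meets propyne, and how high is the barrier of the step?

Let us start with what the drawing shows, `Clc1ccc([C:8]#[N+:3][S-:7])cc1.C[C:9]#[CH:2]>>C[c:9]1[c:8](-c2ccc(Cl)cc2)[n:3][s:7][cH:2]1`: a chlorophenyl ring sits on C8, a methyl group sits on C9, and a hydrogen sits on C2. The step drawn here, read from left to right, is a 1,3-dipolar cycloaddition of a nitrile sulfide to an alkyne.

Take the left-hand molecule, `[S-:7][N+:3]#[C:8]c1ccc(Cl)cc1`, piece by piece. Its reacting part is a chain of three atoms: C8, N3 and S7. C8 is joined to N3 by a triple bond, and N3 is joined to S7 by a single bond. The formal charges stand on this chain, plus on N3 and minus on S7. On the aryl ring, the chlorine lies para to the point where C8 is attached.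

The other molecule, `[CH:2]#[C:9]C`, is propyne, and it carries no formal charges. Its two reacting atoms are C9 and C2, joined by a triple bond, and C2 is the terminal carbon.

Two bonds form, and each joins one end of the three-atom chain to one end of the alkyne. C8-C9 forms between the aryl-bearing carbon and the methyl-bearing carbon. S7-C2 forms between the sulfur and the hydrogen-bearing carbon. No bond breaks. C8-N3 and C9-C2 are triple bonds on the left of the arrow and ring bonds on the right.

The product, `C[c:9]1[cH:2][s:7][n:3][c:8]1-c1ccc(Cl)cc1`, is an isothiazole, a five-membered ring of three carbons, one nitrogen and one sulfur, with no formal charges drawn. In it, C8 bears the chlorophenyl ring, C9 the methyl group and C2 its hydrogen, while S7 and N3 are ring neighbours with no substituent.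

Gas phase, electronic energies, barriers from the separated molecules; the geometries come from B3LYP-D3(BJ)/def2-SVP. The barrier of this step: 9.9 kcal/mol at B3LYP-D3(BJ)/def2-SVP; 13.3 kcal/mol at ωB97M-V/def2-TZVP; the move, +3.4 kcal/mol. The class's own record, 298 steps computed alike: a median move of +3.9 kcal/mol, eight of ten from +3.2 kcal/mol to +5.3 kcal/mol: this step lies inside that span. For a next step of this class computed alike: add the class's median to the barrier at B3LYP-D3(BJ)/def2-SVP and allow for 1.4 kcal/mol: so near the sum came to the barrier at ωB97M-V/def2-TZVP in eight of ten or more of these steps. Tried on this step: 13.8 kcal/mol expected, 13.3 kcal/mol found at ωB97M-V/def2-TZVP: off by 0.5 kcal/mol, inside the allowance.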